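Let us start at the board with the ring as drawn, `CC[C:7]1=[C:2](C)[CH2:3][S@:9](=O)[O:4][CH2:6]1`. C3 is a methylene group bonded to S9, and C6 is a methylene group bonded to O4. S9 carries a second oxygen, drawn double-bonded and outside the ring. Next door to those methylene ends we find the two substituents: C2, beside C3, bears a methyl group, and C7, beside C6, bears an ethyl group. C2 and C7 share the one carbon-carbon double bond of the ring. Counting round C7, C2, C3, S9, O4 and C6, we get a ring of six atoms.

Now we write the reaction itself: `CC[C:7]1=[C:2](C)[CH2:3][S@:9](=O)[O:4][CH2:6]1>>CC[C:7]([C:2](C)=[CH2:3])=[CH2:6].O=[S:9]=[O:4]`. Two bonds break, C3-S9 and C6-O4. C2-C7 drops to a single bond. C3-C2 rises to a double bond, and so does C7-C6. O4-S9 rises to a double bond as well. What leaves the ring is `O=S=O`, and the carbon skeleton opens to the diene `C=C(C)C(=C)CC`.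

The fork lies in no bond at all. Both paths break the same two bonds and run from the same reactant to the same products, and at the transition state the reacting atoms form a ring of six atoms on each. We tell them apart by name: one path is exo, the other endo.

From the structures alone, the forecaster reasoned that the contact between the departing sulfur dioxide fragment and the emerging pi system would decide the order. The forecaster pictured the polar sulfur-oxygen bond over the diene on the endo path. That contact should give a slightly stronger transition state. On the exo path the sulfur lone pair would lie over the diene, and the forecaster thought that mildly repulsive. The forecaster argued that the methyl and ethyl groups should not discriminate between the two paths. The forecaster expected that the endo path would have the lower barrier, and it guessed a figure for the gap.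

Energies are given in electronic energy at ωB97M-V/def2-TZVP//B3LYP-D3(BJ)/def2-SVP in the gas phase and a barrier is counted from the reactant at its lowest located minimum, unless something else is named. The blind forecast that the endo path would have the lower barrier holds: the barrier in electronic energy above the reactant at its lowest located minimum at ωB97M-V/def2-TZVP//B3LYP-D3(BJ)/def2-SVP in the gas phase on the exo path, 26.8 kcal/mol, is higher than that on the endo path, 23.1 kcal/mol. On the size of the gap, the blind forecast of 1.5 kcal/mol for the gap by which the endo path would lie below the other, both barriers taken in electronic energy above the reactant at its lowest located minimum at ωB97M-V/def2-TZVP//B3LYP-D3(BJ)/def2-SVP in the gas phase, came out 2.2 kcal/mol too small.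

We write the two barriers side by side on the board. The endo path is favoured over the exo path, of the paths computed. The barrier in electronic energy above the reactant at its lowest located minimum at ωB97M-V/def2-TZVP//B3LYP-D3(BJ)/def2-SVP in the gas phase of the endo path lies 3.7 kcal/mol below that of the exo path. Beside them we place a second pair of barriers: the barrier in electronic energy above the reactant at its lowest located minimum at B3LYP-D3(BJ)/def2-SVP in the gas phase on the endo path, 18.4 kcal/mol, is lower than that on the exo path, 22.1 kcal/mol. We turn to the right-hand side of the arrow, the separated diene and sulfur dioxide. There, the reaction energy in electronic energy between the separate, relaxed molecules of the two sides at ωB97M-V/def2-TZVP//B3LYP-D3(BJ)/def2-SVP in the gas phase on the exo path, 9.7 kcal/mol, and that on the endo path, 9.7 kcal/mol, are about the same.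

Now we look at the two saddle points, one question at a time. One convention comes first: by bond order is meant the Wiberg bond order in the IAO basis, by charge the IAO charge, at B3LYP-D3(BJ)/def2-SVP. Where do the saddle points sit along the path? The transition state is central in both paths.

We take the two breaking bonds in turn. For the carbon-sulfur bond, C3-S9 at the exo transition state, 2.29 Å, is longer than that bond at the endo transition state, 2.21 Å. For the carbon-oxygen bond, C6-O4 at the exo transition state, 1.97 Å, is shorter than that bond at the endo transition state, 2.02 Å.

We move from the bonds to the atoms they join. At sulfur, the charge on S9 at the exo transition state, 1.24 e, is more negative than that at the endo transition state, 1.27 e. At the ring oxygen, the charge on O4 at the exo transition state, -0.67 e, is more positive than that at the endo transition state, -0.70 e. For the two methylene ends, the two paths are about the same in the charge on C3 and the charge on C6, all at the transition state.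

And the C3-S9 distance at the transition state, beside the barrier on each path? In this pair the lower barrier in electronic energy above the reactant at its lowest located minimum at ωB97M-V/def2-TZVP//B3LYP-D3(BJ)/def2-SVP in the gas phase goes with the shorter C3-S9 distance at the transition state.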